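In `C=[C:1]=[O:4].C[CH:9]=[C:3]=O>>C=[C:1]1[O:4][C:3](=O)[C@@H:9]1C` the bonds to be made are C9-C1 and C3-O4, while C9-C3 and C1-O4 each drops to a single bond. The step drawn here, read from left to right, is a [2+2] cycloaddition of two ketenes to a 4-alkylidene beta-lactone (the diketene type). The left-hand molecule is plain ketene, `C=[C:1]=[O:4]`: a methylene end, then C1, then O4, with C1 carrying two double bonds and nothing else. The right-hand molecule is methylketene, `C[CH:9]=[C:3]=O`: C9 bears a methyl group and one hydrogen and is double-bonded to C3, and C3 is double-bonded in turn to an oxygen atom that carries no label. The two molecules do not offer the same kind of double bond to the reaction. From ketene it takes the carbon-oxygen double bond, C1-O4, and the methylene end stays double-bonded to C1. From methylketene it takes the carbon-carbon double bond, C9-C3, and the unlabelled oxygen stays double-bonded to C3. No atom leaves and none is added, so every atom of the two ketenes ends up in the one product, `C=[C:1]1[O:4][C:3](=O)[C@@H:9]1C`. What is new in it is a four-membered ring, running C1, O4, C3, C9 and back to C1. O4 is now the ring oxygen, joined to C1 and to C3, which makes C3 the carbonyl carbon of a cyclic ester. C1 bears the methylene group outside the ring, and C9 keeps its methyl group and hydrogen and is now a stereocentre, drawn with one defined configuration. Geometries from B3LYP-D3(BJ)/def2-SVP; on them electronic energies in the gas phase, barriers from the separated molecules. The barrier of this step: 19.1 kcal/mol at B3LYP-D3(BJ)/def2-SVP; 20.2 kcal/mol at B3LYP-D3(BJ)/def2-TZVP; the move, +1.1 kcal/mol. Its class, 266 steps computed alike, has a median of +2.5 kcal/mol for that change, with eight of ten from +1.2 kcal/mol to +3.4 kcal/mol: this step lies under the lower end of that span. A next step of this class computed alike: its barrier at B3LYP-D3(BJ)/def2-SVP plus the class's median, give or take 1.3 kcal/mol, is what to expect at B3LYP-D3(BJ)/def2-TZVP: it held in eight of ten or more of these steps. Held against this step: the sum, 21.6 kcal/mol, lies 1.4 kcal/mol from the barrier at B3LYP-D3(BJ)/def2-TZVP, 20.2 kcal/mol: outside the allowance.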